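`FC(F)(F)[C:7]([CH:6]=[CH2:5])=[CH2:3].O=C1CC[CH:8]=[C:1]1Br`

One position changes in this series: C7 of the diene, the one carbon of its chain that carries a group. Four groups are tried there: trifluoromethyl, fluoro, chloro and methyl. With the trifluoromethyl group the diene is `C=CC(=C)C(F)(F)F`, and with the methyl group it is `C=CC(=C)C`. The fluoro and chloro dienes are `C=CC(=C)F` and `C=CC(=C)Cl`. The partner stays the same in all four: `O=C1CCC=C1Br`, a five-membered ring ketone with a bromine atom on its carbon-carbon double bond.

What happens to the atoms in every member? Drawn with labels, the trifluoromethyl member is `FC(F)(F)[C:7]([CH:6]=[CH2:5])=[CH2:3].O=C1CC[CH:8]=[C:1]1Br>>O=C1CC[C@@H:8]2[CH2:5][CH:6]=[C:7](C(F)(F)F)[CH2:3][C@:1]12Br`, and the other three carry the same labels on the reacting atoms. Two bonds form, C5-C8 and C3-C1, and none breaks. C6-C7 rises to a double bond, while C5-C6, C7-C3 and C8-C1 each drop to a single bond. The reacting atoms form a ring of six atoms at the transition state. In the product this new ring shares C8-C1 with the five-membered ring, C1 carries the bromine atom beside the ketone carbon, and the group stays on C7, now part of the new double bond.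

Where does the variation sit relative to the reacting atoms? C7 is itself one of them, bonded to C3 on one side and to C6 on the other. The atom of the group joined to C7 therefore lies two bonds from C3 and three bonds from C5. C3 is the end of the diene that bonds to C1, the carbon with the bromine atom, and C5 is the end that bonds to C8. As drawn, the four members form two pairs, by the atom that joins the group to C7. The fluoro and chloro members place a halogen atom there; the trifluoromethyl and methyl members place a carbon atom. That carbon bears three fluorine atoms in one case and three hydrogen atoms in the other.

How high is the climb from the two separated molecules? For all that comes, the level is ωB97M-V/def2-TZVP//B3LYP-D3(BJ)/def2-SVP in the gas phase and the energies are given in electronic energy, unless something else is named; a barrier is counted from the separated molecules. Each member's transition state is the exo one; the endo paths are not compared here. Take the trifluoromethyl and fluoro members as one pair: the barrier in electronic energy above the separated molecules at ωB97M-V/def2-TZVP//B3LYP-D3(BJ)/def2-SVP in the gas phase for the fluoro member, 23.4 kcal/mol, is higher than that for the trifluoromethyl member, 20.9 kcal/mol. For the remaining pair, the barrier in electronic energy above the separated molecules at ωB97M-V/def2-TZVP//B3LYP-D3(BJ)/def2-SVP in the gas phase for the chloro member, 22.7 kcal/mol, and that for the methyl member, 21.9 kcal/mol, are about the same. The calculation finds a range of 2.5 kcal/mol between the lowest and the highest value of the barrier in electronic energy above the separated molecules at ωB97M-V/def2-TZVP//B3LYP-D3(BJ)/def2-SVP in the gas phase in the series.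

Which other quantity changes from member to member along with these barriers? Take the whole reaction next, from both sides of the equation. Forming the two new bonds with the trifluoromethyl group on C7 gives a reaction energy for the trifluoromethyl member of -46.9 kcal/mol in electronic energy between the separate, relaxed molecules of the two sides at ωB97M-V/def2-TZVP//B3LYP-D3(BJ)/def2-SVP in the gas phase. With the fluoro group in that place there is a reaction energy for the fluoro member of -44.0 kcal/mol in electronic energy between the separate, relaxed molecules of the two sides at ωB97M-V/def2-TZVP//B3LYP-D3(BJ)/def2-SVP in the gas phase. The chloro group brings a reaction energy for the chloro member of -45.0 kcal/mol in electronic energy between the separate, relaxed molecules of the two sides at ωB97M-V/def2-TZVP//B3LYP-D3(BJ)/def2-SVP in the gas phase. The methyl group brings a reaction energy for the methyl member of -45.2 kcal/mol in electronic energy between the separate, relaxed molecules of the two sides at ωB97M-V/def2-TZVP//B3LYP-D3(BJ)/def2-SVP in the gas phase. Does the reaction energy go along with the barrier here?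

Among the four members, in every pair that differs in both, the lower barrier in electronic energy above the separated molecules at ωB97M-V/def2-TZVP//B3LYP-D3(BJ)/def2-SVP in the gas phase goes with the lower reaction energy between the separate, relaxed molecules of the two sides.

Next comes the transition state itself. For what follows, by bond order is meant the Wiberg bond order in the IAO basis, by charge the IAO charge, at B3LYP-D3(BJ)/def2-SVP. Where on the path does the saddle point stand? The transition state is early in all four members.

How do the two new bonds stand against each other in each member? C5-C8 at the transition state of the fluoro member, 2.08 Å, is shorter than C3-C1, 2.43 Å, and C5-C8 is further along than C3-C1 at the transition state of the fluoro member. C3-C1 at the transition state of the methyl member, 2.42 Å, is longer than C5-C8, 2.10 Å, and at the transition state of the methyl member, C3-C1 is less advanced than C5-C8. C3-C1 at the transition state of the chloro member, 2.41 Å, is longer than C5-C8, 2.11 Å. C3-C1 at the transition state of the trifluoromethyl member, 2.40 Å, is longer than C5-C8, 2.12 Å.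

What of the charges? The atom to watch is C3, the neighbour of C7 and the diene end that bonds to C1. The two members with a carbon atom on C7 carry -0.23 e on C3 at the transition state of the trifluoromethyl member and -0.25 e on C3 at the transition state of the methyl member. The two with a halogen atom on C7 carry -0.26 e on C3 at the transition state of the chloro member and -0.29 e on C3 at the transition state of the fluoro member. Does the charge on C3 at the transition state go along with the barrier?

Among the four members, in every pair that differs in both, the lower barrier in electronic energy above the separated molecules at ωB97M-V/def2-TZVP//B3LYP-D3(BJ)/def2-SVP in the gas phase goes with the less negative charge on C3 at the transition state.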